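`CCC(C)[OH:6].O=[NH:1]`

The forecaster's first thought was that the four reacting atoms would close a ring in which orbital overlap should be poor. From that the forecaster reasoned that the barrier should be high for a loss of dihydrogen of this kind. Against this, the forecaster argued that the bond from nitrogen to hydrogen in the nitroxyl partner should be weak and long. It reasoned that the nitrogen would accept the lone pair of the alcohol oxygen, and that this should take something off the barrier. The forecaster thought that a proton-like H6 and a hydride-like H1 would suit each other. For the geometry, the forecaster pictured both bonds to hydrogen as clearly stretched but not broken. Because both stretches were thought to be of like proportion, the forecaster expected a central transition state.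

What do the drawn structures themselves say? The reactants are `CCC(C)[OH:6]` and `O=[NH:1]`, the products `CCC(C)[O:6][N:1]=O` and `[H][H]`. O6-N1 forms and H6-H1 forms. N1-H1 breaks and O6-H6 breaks. The reacting atoms N1, H1, H6 and O6 make a ring of four atoms at the transition state.

Bond orders (Wiberg, IAO basis) and IAO charges are ours, at B3LYP-D3(BJ)/def2-SVP on the geometries of the RGD1 data set. The saddle point and the energies are that set's own: electronic energies at B3LYP-D3/TZVP in the gas phase, each side as the set optimised it, each molecule on its own. The set assigned the saddle point to this reaction with a trained classifier, and it reports no path followed from it at a DFT level.

What must be known next is where the two hydrogens stand at the saddle point. For the nitrogen side, the optimised structure has an N1-H1 distance of 1.80 Å at the transition state. On that length, the forecast of 1.40 Å for N1-H1 was 0.40 Å too short. For the oxygen side, the same structure shows an O6-H6 distance of 1.35 Å. The forecast of 1.25 Å for O6-H6 was 0.10 Å too short, which counts as a hit. The two forming contacts complete the ring, with an H6-H1 distance of 0.93 Å and an O6-N1 distance of 2.04 Å.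

Lengths of different kinds of bond are hard to set side by side, and the sceptic asks for bond orders as well. The two breaking bonds can be compared directly: the bond order of N1-H1 at the transition state, 0.26, is smaller than that of O6-H6, 0.32. The forming pair has a bond order of 0.51 for H6-H1 at the transition state and a bond order of 0.46 for O6-N1.

How far has each bond come as a share of its own change? For the breaking pair, N1-H1 stands at 71% of its change in bond order, and O6-H6 stands at 63% of its change in bond order. For the forming pair, H6-H1 stands at 51% of its change in bond order, and O6-N1 stands at 39% of its change in bond order. Two comparisons are given by the calculation: N1-H1 is further along than O6-N1 at the transition state, and at the transition state, O6-N1 is less advanced than O6-H6. Over the whole ring, the four forming and breaking bonds have made 56% of their change in bond order on average at the transition state. As to the look of the saddle point, the blind forecast that the transition state would be central holds: this is a central transition state.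

How do the two sides stand in energy? The computed balance is a reaction energy of 8.2 kcal/mol. The back reaction has a reverse barrier above the separate products that comes to 42.1 kcal/mol. How high is the forward climb? The calculation finds a 50.3 kcal/mol barrier above the separate reactants. Set against this number, the blind forecast of 55.0 kcal/mol for the barrier was 4.7 kcal/mol too high. A second calculation, at the more reliable ωB97M-V/def2-TZVP//B3LYP-D3(BJ)/def2-SVP and with each molecule at its lowest located minimum, gives this step a forward barrier of 60.5 kcal/mol.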